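Let us put on the board what the forecaster could see, and what not. It had the two reactants, `[O:2]=[CH2:7]` and `N[CH:8]([OH:6])[CH2:5]O`, the two products, `O[CH2:5][CH2:7][OH:2]` and `N[CH:8]=[O:6]`, and the list of bonds that change. It had no length, no bond order and no energy from any calculation.

We read the structures ourselves. In the reactants H6 sits on O6, O6 sits on C8, and C8 carries the amino group and the hydroxymethyl carbon C5. In the products C5 is bonded to C7 and the former H6 to O2. So C7-C5 forms and O2-H6 forms, while C5-C8 breaks and H6-O6 breaks. Next to that, C8-O6 rises to a double bond and C7-O2 drops to a single bond. The reacting atoms at the saddle point form a ring of six: C5, C8, O6, H6, O2, C7.

Now the forecaster's reasoning. For the barrier, the forecaster argued that a saturated carbon handed from one carbon to another would carry a poorly stabilised, carbanion-like character. It reasoned that the amino group on C8 should help C5 depart, and that the hydroxyl group on C5 would help little. The forecaster expected such a transfer to cost well above a true ene reaction, and it thought that some attraction between the two separate reactants would take part of that back.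

For the geometry, the forecaster assumed that the proton would move easily between the two oxygens and would run ahead of the carbon. It reasoned that a protonated O2 should activate C7, and that a deprotonated O6 should push C5 out. So it expected H6 to be largely on O2 at the saddle point. It expected C5-C8 to be substantially stretched, with C5 between its two carbon partners.

For the look of the transition state, the forecaster thought that the energy released by the step should argue for an early one. It judged that the advanced proton and the migrating carbon would balance this, so that the guess was central.

The energies are electronic energies at B3LYP-D3/TZVP in the gas phase, each side as the set optimised it, each molecule on its own: the energies and the saddle point come from the RGD1 data set, which assigned the saddle point to this reaction with a trained classifier and reports no path followed from it at a DFT level. Ours are the bond orders (Wiberg, IAO basis) and the IAO charges, at B3LYP-D3(BJ)/def2-SVP on the set's geometries.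

We take the proton first and ask where H6 stands in the ring. The optimised saddle point has H6-O6 measuring 1.02 Å at the transition state and O2-H6 measuring 1.59 Å. On that new contact to O2, the forecast of 1.10 Å for O2-H6 is 0.49 Å shorter than the calculated value. In bond orders the same pair reads as H6-O6 with a bond order of 0.68 and O2-H6 with a bond order of 0.17.

Then the carbon that changes hands. Around C5 we find C7-C5 measuring 2.33 Å and C5-C8 measuring 2.30 Å. The forecast of 2.10 Å for C5-C8 is 0.20 Å shorter than the calculated value. The bond orders here are C7-C5 with a bond order of 0.35 and C5-C8 with a bond order of 0.32.

How far has each of the four come, as a share of its own change? For the two bonds that break: C5-C8 has made 67% of its change in bond order, and H6-O6 has made 21% of its change in bond order. For the two that form: C7-C5 has made 36% of its change in bond order, and O2-H6 has made 20% of its change in bond order. Comparing within this one picture, at the transition state, C5-C8 is further along than H6-O6, and at the transition state, C5-C8 is further along than C7-C5. The forecaster's guess that the proton would run ahead of the carbon does not hold. The two carbonyl bonds of the ring show C8-O6 with a bond order of 1.23 at the transition state and C7-O2 with a bond order of 1.57. On average the four forming and breaking bonds stand at 36% of their change in bond order. As to the character of the saddle point as a whole, the blind forecast that the transition state would be central does not hold: the transition state is early.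

What remains are the energies. Between the two sides the calculation gives a -19.4 kcal/mol reaction energy. For the way back we have a reverse barrier above the separate products that comes to 66.0 kcal/mol. In the forward direction the computed climb is a 46.6 kcal/mol barrier above the separate reactants. Against this number, the blind forecast of 38.0 kcal/mol for the barrier lies 8.6 kcal/mol under the calculated value.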